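`C[N:8]([CH:1]=O)[CH2:6]C`

In the reactant N8 carries three groups: a methyl group, a formyl group through C1 and an ethyl group through C6. C1 bears a doubly bonded oxygen and one hydrogen; C6 bears the methyl end of the ethyl group, one hydrogen and H6. The reaction as drawn is `C[N:8]([CH:1]=O)[CH2:6]C>>C/[N:8]=[CH:6]\C.O=[CH2:1]`.

A class here gathers steps in which the same bonds change; in this step a carbon-hydrogen bond forms, a carbon-hydrogen bond breaks, a carbon-nitrogen bond breaks and a carbon-nitrogen single bond becomes a double bond; its fellow members are steps that start from one molecule, from two public data sets, recomputed here. Of a structure only the changing bonds, and which of them have an atom in common, decide on membership; 10 non-hydrogen atoms is the largest member's size.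

Which atom takes up H6? C6 and C1 are both bonded to N8, and neither is bonded to the other. C6-H6 breaks and C1-H6 forms, and H6 ends on the formyl carbon.

What becomes of the bonds at N8? N8-C1 breaks, which parts the formyl group from the nitrogen. C6-N8 rises to a double bond.

What do the reacting atoms form at the saddle point? C1, H6, C6 and N8 form a ring of four atoms.

What leaves the step? Two molecules. Formaldehyde is the one built on C1, which now bears the oxygen and two hydrogens, the former H6 among them. The other is an imine: C6 now bears a methyl group and one hydrogen beside its double bond to N8, and N8 bears a methyl group.

The two barriers are taken from the minimum at the reactant end of the path; one level serves throughout, B3LYP-D3(BJ)/def2-SVP in the gas phase, for geometries and harmonic frequencies too; in this class one molecule passes through the saddle point. A barrier with zero-point energy is the electronic barrier plus the change in the energy that vibrations retain at absolute zero. With zero-point energy the barrier of this step reads 85.1 kcal/mol, in electronic energy 89.1 kcal/mol: they differ by the correction, -4.0 kcal/mol. Counted over 83 of the class's steps, the correction has a median of -4.1 kcal/mol; the middle four fifths reach from -5.1 kcal/mol to -3.6 kcal/mol; the step told here lies inside that range. An estimate for a further step of the class: its electronic barrier with 4.1 kcal/mol taken off, give or take 1.0 kcal/mol; at least four counted steps in five bear that out. Here: 85.0 kcal/mol with the median correction, 85.1 kcal/mol by the calculation: 0.1 kcal/mol apart, inside the margin.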